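At the reactant end stand two separate molecules, `C=C(Cl)C=O` and `C/C=C/SC`, and the step as drawn runs `Cl[C:8](=[CH2:3])[CH:7]=[O:2].CS/[CH:5]=[CH:6]/C>>CS[C@@H:5]1[O:2][CH:7]=[C:8](Cl)[CH2:3][C@H:6]1C`. The step drawn here, read from left to right, is a hetero-Diels-Alder reaction of a heterodiene with an alkene. The group on the alkene carbon without the donor sits under the heterodiene's two inner atoms, and the donor group on the alkene points away from them.

Take the molecule with the chlorine atom by atom. C8 carries the chlorine and is joined by a double bond to the methylene end C3 and by a single bond to C7. C7 carries one hydrogen and holds O2 by a double bond. The chain C3, C8, C7, O2 is the heterodiene, with C3 and O2 at its two ends. In the other molecule, C5 and C6 share the double bond and each carries one hydrogen. C5 also carries a sulfur atom with a methyl group on it, and C6 carries a methyl group.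

In the drawing, C3-C6 forms and O2-C5 forms, and a ring of six atoms closes: C3, C8, C7, O2, C5, C6. Around that ring, C3-C8, C7-O2 and C6-C5 each drop to a single bond, and C8-C7 rises to a double bond. The chlorine stays on C8, the sulfur group on C5 and the methyl group on C6.

Two matters stay open: the place of the transition state on the path, and the order in which C3-C6 and O2-C5 change. Throughout, unless the sentence names something else, read every energy as electronic energy at B3LYP-D3(BJ)/def2-SVP in the gas phase and every barrier as measured from the complex of the two partners. The path computed for this step runs through the endo saddle point. Endo and exo go by the alkene's methyl group here, and not by its thioether group. Here, by bond order is meant the Wiberg bond order in the IAO basis.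

Where on the path does the transition state lie? 35% of the stretch of the path in which the bonds change lies before the transition state. For the pairs C3 and C6 and O2 and C5, the point at 35% of the stretch of the path in which the bonds change has an electronic energy at B3LYP-D3(BJ)/def2-SVP in the gas phase of 16.0 kcal/mol above the complex of the two partners, with 1.92 Å for C3-C6 (bond order 0.54), 2.54 Å for O2-C5 (0.15). This step has a barrier that comes to 16.0 kcal/mol above the complex of the two partners, in electronic energy at B3LYP-D3(BJ)/def2-SVP in the gas phase. Beside it stands a barrier that comes to 21.5 kcal/mol above the complex of the two partners, in electronic energy at ωB97M-V/def2-TZVP//B3LYP-D3(BJ)/def2-SVP in the gas phase.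

Which of the two new bonds has come further at the transition state? At the transition state, C3-C6 is further along than O2-C5.

How far have the two come on average at that place? At the transition state the two forming bonds stand, on average, at 35% of their change in bond order; under 40% counts as early and over 60% as late, so it is early; the per cent of the stretch measures something else, the place on the way.

Do C3-C6 and O2-C5 change together, or one after the other? Along the path C3-C6 changes before O2-C5. Each bond has its own mark on the way: C3-C6 reaches half of its change at 33% of the stretch of the path in which the bonds change, and O2-C5 reaches half of its change at 70% of that stretch. Along the path the bonds change in one stage.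

Now O2 and C5 are the atoms to watch, and the point at 74% of the stretch of the path in which the bonds change has an electronic energy at B3LYP-D3(BJ)/def2-SVP in the gas phase of 6.0 kcal/mol above the complex of the two partners, with 1.58 Å for C3-C6 (bond order 0.91), 2.00 Å for O2-C5 (0.53). The path goes on beyond the point at 74% of that stretch: the energy there is still 31.1 kcal/mol above the minimum at the product end of the path. The calculation arrives at a reaction energy of -25.1 kcal/mol between the minima at the two ends of the path, in electronic energy at B3LYP-D3(BJ)/def2-SVP in the gas phase.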